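Let's begin with the reaction as drawn, `C/[N:4]=[CH:5]/[CH-:6][N+:8]#[C:9]c1ccncc1>>C[n:4]1[cH:5][cH:6][n:8][c:9]1-c1ccncc1`, and with what sits at its reacting atoms: N4 carries a methyl group, and C9 carries a pyridine ring, attached through the ring carbon opposite the pyridine nitrogen.

The step drawn here, read from left to right, is a ring closure of a C-imidoyl nitrile ylide to an imidazole.

What do you have on the left? An open chain of five labelled atoms, running N4, C5, C6, N8, C9, with two formal charges: a minus on C6, a carbon with one hydrogen, and a plus on N8. N4 is an imine nitrogen, joined to C5 by a double bond, and N8 is joined to C9 by a triple bond. And on the right? A neutral five-membered ring, the imidazole, built from those same five atoms, with the methyl group on one ring nitrogen. Which bond is new? C9-N4 forms, and it closes the ring. Which bonds are gone? None: no pair of atoms bonded on the left comes apart on the right. What becomes of the drawn multiple bonds? C5-N4 drops to a single bond, C6-C5 rises to a double bond, and C9-N8 drops from a triple to a double bond.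

Each reaction energy is the difference between the reactant and the product, each at its lowest located minimum: what the product side has, less what the reactant side has; the class is one in which one molecule becomes another; geometries, harmonic frequencies and energies are all computed at B3LYP-D3(BJ)/def2-SVP in the gas phase. For this step the calculation gives a reaction energy of -58.8 kcal/mol in electronic energy and of -55.5 kcal/mol with zero-point energy: its correction is +3.3 kcal/mol. The correction is a change in zero-point energy, the energy that every vibration keeps even at absolute zero: no molecule is gained or lost here, so the correction reflects stiffer or softer vibrations, not more or fewer of them. For the 17,607 computed steps of whatever class in which one molecule becomes another, the largest with 26 non-hydrogen atoms, the median of the corrections is 0.0 kcal/mol and four in five fall between -0.9 kcal/mol and +1.9 kcal/mol; so the rule by the count of molecules reads, for a step of no known class: its electronic reaction energy unchanged, with 1.9 kcal/mol as the margin. Taken by itself, this class has 77 counted steps with a median correction of +3.0 kcal/mol, and +2.7 kcal/mol to +3.3 kcal/mol holds four in five; the step told here stands at the upper end of that range. For a further step of the class: add 3.0 kcal/mol to its electronic reaction energy to obtain the one with zero-point energy; margin 0.3 kcal/mol, and at least four in five of the counted corrections lie that near the median; what the margin covers is the correction's spread, not the error of a reaction energy. Here the rule by the count of molecules leaves -58.8 kcal/mol as it stands, and the calculation gives -55.5 kcal/mol: a gap of 3.3 kcal/mol, outside that rule's margin of 1.9 kcal/mol. The class's rule, worked likewise: -58.8 kcal/mol plus 3.0 kcal/mol gives -55.8 kcal/mol, and that lies 0.3 kcal/mol from the computed -55.5 kcal/mol, inside the class's margin of 0.3 kcal/mol; on this step the class's rule is the closer of the two. This step's electronic reaction energy is better taken from ωB97M-V/def2-TZVP, which on the same geometries gives -66.6 kcal/mol.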